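`C1CC1[N+:2](=[CH2:7])[O-:3].C[C:5](C=O)=[CH2:8]`

The ring in which the bonds change has five atoms: C7, N2, O3, C8 and C5. Three come from one partner, two from the other. I write the reaction out before anything else: `C1CC1[N+:2](=[CH2:7])[O-:3].C[C:5](C=O)=[CH2:8]>>C[C@@:5]1(C=O)[CH2:7][N:2](C2CC2)[O:3][CH2:8]1`. As drawn, from left to right, this step is a 1,3-dipolar cycloaddition of a nitrone to an alkene. One convention before I read the bonds: the charges are IAO charges and the bond orders are of Wiberg's kind, in the IAO basis.

I read the first partner. C7 is a methylene carbon, double-bonded to N2. N2 carries the positive formal charge and a cyclopropyl group. O3 is bonded to N2 and carries the negative formal charge. Now the second partner. C8 is the methylene end of the double bond. C5 is the other end, and it carries a methyl group and a formyl group.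

Now I compare the two sides of the arrow. C7-C5 forms. O3-C8 forms. C7-N2 drops to a single bond. C5-C8 drops to a single bond. In the drawn product, N2 keeps its cyclopropyl group, and C5 keeps both of its groups. The formyl group stays whole in the drawing. The cyclopropyl ring stays whole as well. The formal charges on N2 and O3 are gone. The optimised transition state is endo, with formyl as the reference group, and s-trans.

Energies come next. Unless something else is named, an energy here is an electronic energy at B3LYP-D3(BJ)/def2-SVP in the gas phase and a barrier is counted from the complex of the two partners. I look at C7-C5 and O3-C8. 1% into the stretch of the path in which the bonds change, the electronic energy at B3LYP-D3(BJ)/def2-SVP in the gas phase stands at 2.7 kcal/mol above the complex of the two partners; C7-C5 is 2.79 Å long (bond order 0.04), O3-C8 is 2.47 Å long (0.09).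

Where does the transition state lie? 55% of the stretch of the path in which the bonds change lies before the transition state. How far have the two forming bonds come there? The two forming bonds have made 44% of their change in bond order at the transition state, on average: by that measure (under 40% early, over 60% late) it is central; where it lies on the way, in per cent of the stretch, is another measure. What do C7-C5 and O3-C8 show at that point? 55% into the stretch of the path in which the bonds change, the electronic energy at B3LYP-D3(BJ)/def2-SVP in the gas phase stands at 13.5 kcal/mol above the complex of the two partners; C7-C5 is 2.19 Å long (bond order 0.37), O3-C8 is 1.93 Å long (0.48).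

How high is the barrier? The climb comes out as a barrier of 13.5 kcal/mol above the complex of the two partners, in electronic energy at B3LYP-D3(BJ)/def2-SVP in the gas phase. Beside it stands a barrier of 16.2 kcal/mol above the complex of the two partners, in electronic energy at ωB97M-V/def2-TZVP//B3LYP-D3(BJ)/def2-SVP in the gas phase. The path has a single stage.

I go on along the path and read C7-C5 and O3-C8 once more. 74% into the stretch of the path in which the bonds change, the electronic energy at B3LYP-D3(BJ)/def2-SVP in the gas phase stands at 8.5 kcal/mol above the complex of the two partners; C7-C5 is 1.98 Å long (bond order 0.60), O3-C8 is 1.72 Å long (0.72). The path goes on beyond the point at 74% of that stretch: the energy there is still 22.1 kcal/mol above the minimum at the product end of the path. The calculation gives a -13.6 kcal/mol reaction energy between the minima at the two ends of the path, in electronic energy at B3LYP-D3(BJ)/def2-SVP in the gas phase.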